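Which groups stand on or next to the reacting atoms in `O=c1o[cH:3][c:5](C(F)(F)F)[cH:2][cH:6]1.CS[C:4]#[CH:9]>>CS[C:4]1=[CH:9][C@@H:3]2OC(=O)[C@H:6]1[CH:2]=[C:5]2C(F)(F)F`?

As drawn, from left to right, this step is a Diels-Alder reaction of a 2-pyrone with an alkyne.

On the pyrone, C3 is bound to the ring oxygen and carries a hydrogen. C6 is bound to the carbonyl carbon of the ring ester and also carries a hydrogen. C5, next to C3, bears the trifluoromethyl group, and C2, between C5 and C6, bears a hydrogen. On the alkyne, C4 bears the methylthio group through its sulfur, and C9 is the terminal carbon with its hydrogen.

Which bonds are new, and which are gone? Two bonds form, C6-C4 and C3-C9, and they join the two molecules into one. No bond is drawn as broken between the two sides.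

What becomes of the multiple bonds? Drawn with alternating bonds, the pyrone has double bonds at C5-C3 and C6-C2. Each drops to a single bond, and C2-C5 rises to a double bond. The triple bond C4-C9 becomes a double bond.

What is the product? It is a bicyclic lactone with C3 and C6 as bridgeheads, each a stereocentre as drawn. Three two-atom bridges link them: C9 and C4, C5 and C2, and the ring oxygen with the carbonyl carbon. The two carbon bridges each hold a double bond, and each has its substituent on one alkene carbon: methylthio on C4, trifluoromethyl on C5.

All energies are electronic energies in the gas phase; by reaction energy is meant the difference between the separate, relaxed molecules of the two sides; both levels are run on one set of geometries, from B3LYP-D3(BJ)/def2-SVP.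

For this step the calculation gives a reaction energy of -38.6 kcal/mol at M06-2X/def2-TZVP and of -43.3 kcal/mol at ωB97M-V/def2-TZVP, a shift of -4.7 kcal/mol.

Among the 389 steps counted for this class, the median shift is -4.9 kcal/mol and eight of ten fall between -5.9 kcal/mol and -4.3 kcal/mol; this step, one of those counted, lies inside that span.

Given a further step of the class, the class's rule gives that step's reaction energy at ωB97M-V/def2-TZVP as the one at M06-2X/def2-TZVP less 4.9 kcal/mol; 1.0 kcal/mol is the margin (how far that span reaches from its median); the margin tells how well the one level can stand in for the other in this class, not how accurate either is.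

This step by the rule: -38.6 kcal/mol less 4.9 kcal/mol comes to -43.5 kcal/mol, against -43.3 kcal/mol at ωB97M-V/def2-TZVP, a gap of 0.2 kcal/mol, inside the margin.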